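`O=[C:1]1[CH2:6][C@H:9](C2CCC2)[CH2:5]1`

In the reaction as drawn, a carbonyl group stands on C1 and a cyclobutyl group on C9: `O=[C:1]1[CH2:6][C@H:9](C2CCC2)[CH2:5]1>>O=[C:1]=[CH2:6].C1CC([CH:9]=[CH2:5])C1`. As drawn, from left to right, this step is a [2+2] cycloreversion of a cyclobutanone to a ketene and an alkene. The reactant `O=[C:1]1[CH2:6][CH:9](C2CCC2)[CH2:5]1` is a ketone whose ring holds C1, C5, C6 and C9. C1 is bonded to the methylene carbons C5 and C6, and C9, which bears one hydrogen and the cyclobutyl group, is bonded to the same two methylene carbons. Two molecules stand on the product side. The ketene `[CH2:6]=[C:1]=O` contains C1 with its oxygen and the methylene carbon C6. The alkene `[CH2:5]=[CH:9]C1CCC1` contains C9 and C5, with C5 as its methylene end and the cyclobutyl group on C9. Two ring bonds break: C6-C9 and C5-C1. Atoms that are unbonded in the reactant stay unbonded in the products. C6-C1 rises to a double bond, and C9-C5 rises to a double bond. Each reaction energy is taken between the separate, relaxed molecules of the two sides; electronic energies in the gas phase are used throughout; the geometries come from B3LYP-D3(BJ)/def2-SVP and stay the same at both levels. For this step the calculation gives a reaction energy of 27.0 kcal/mol at B3LYP-D3(BJ)/def2-SVP and of 20.4 kcal/mol at B3LYP-D3(BJ)/def2-TZVP: the reaction energy shifts by -6.6 kcal/mol. In this class, with 53 steps counted, the shift has its median at -6.6 kcal/mol; -7.3 kcal/mol to -6.1 kcal/mol holds eight of ten; this step, one of those counted, lies inside that span. As to a further step of the class, the estimate of the reaction energy at B3LYP-D3(BJ)/def2-TZVP is the value at B3LYP-D3(BJ)/def2-SVP less 6.6 kcal/mol, with a margin of 0.7 kcal/mol, as far as that span reaches from the median; the margin tells how well the one level can stand in for the other in this class, not how accurate either is. Worked on this step, 27.0 kcal/mol less 6.6 kcal/mol makes 20.4 kcal/mol: the value at B3LYP-D3(BJ)/def2-TZVP, to the tenth.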